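The groups on and next to the reacting atoms can be read off the reaction as drawn, `N[C:5](C[C:9](N)([NH2:2])[CH3:6])=[O:3]>>[H]/[N:2]=[C:9](\N)C[C:5](N)([OH:3])[CH3:6]`. A class here gathers steps in which the same bonds change; in this step a carbon-carbon bond forms, a hydrogen-oxygen bond forms, a carbon-carbon bond breaks, a hydrogen-nitrogen bond breaks, a carbon-nitrogen single bond becomes a double bond and a carbon-oxygen double bond becomes a single bond; its fellow members are steps that start from one molecule, from a public data set, recomputed here. The sorting looks at the changing bonds and at which of them share an atom, at nothing beyond in the molecule; the members hold up to 10 non-hydrogen atoms.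

The reactant is an open-chain primary amide. Its carbonyl carbon C5 bears the doubly bonded oxygen O3 and an amino group. C9 is a saturated carbon that carries the methyl carbon C6, a second amino group and the amino nitrogen N2, whose two hydrogens include H2. C5 and C9 are bonded to no common atom but the methylene group, which stands between them. Two groups are on the move. The methyl carbon C6 passes from C9 to C5: C9-C6 breaks and C6-C5 forms. The hydrogen H2 passes from N2 to O3: N2-H2 breaks and O3-H2 forms. C9-N2 rises to a double bond, and C5-O3 drops to a single bond. At the saddle point the reacting atoms C6, C5, O3, H2, N2 and C9 form a ring of six atoms. The product is an amidine at C9, with N2 now an imine nitrogen bearing one hydrogen. C5 is now a saturated carbon bearing a hydroxyl group, the methyl group and its amino group.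

Counted from the minimum at the reactant end of the path: electronic energies, gas phase, geometries from B3LYP-D3(BJ)/def2-SVP throughout. The barrier of this step: 65.6 kcal/mol at B3LYP/def2-SVP; 64.1 kcal/mol at B3LYP-D3(BJ)/def2-SVP; the move, -1.5 kcal/mol. Of its class 60 steps are computed alike: for them that move has a median of -0.8 kcal/mol, and eight of ten lie between -2.0 kcal/mol and +0.3 kcal/mol: this step lies inside that span. The class's median move, -0.8 kcal/mol, is smaller than the allowance, so it is the allowance that counts; for a next step of this class computed alike, add the class's median to its barrier at B3LYP/def2-SVP and allow 1.2 kcal/mol either way for the barrier at B3LYP-D3(BJ)/def2-SVP: in the class itself that held for eight of ten or more of the steps. If nothing is added, this step's barrier at B3LYP/def2-SVP is 1.5 kcal/mol off the one at B3LYP-D3(BJ)/def2-SVP; adding the median gives 64.8 kcal/mol and leaves 0.7 kcal/mol: within the allowance. This step is itself among the 60 steps counted.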